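`CC1=[CH:3][C@@H:6]2[N:8]=[N:4][C@@:2]1(C)[N:9]=[N:5]2>>Cc1[c:2](C)[n:4][n:8][cH:6][cH:3]1.[N:5]#[N:9]`

`CCOC1=[CH:3][C@@H:6]2[N:8]=[N:4][C@@:2]1(C)[N:9]=[N:5]2>>CCOc1[c:2](C)[n:4][n:8][cH:6][cH:3]1.[N:5]#[N:9]`

One class holds both reactions shown: taken from left to right as drawn, either one is a retro-Diels-Alder loss of dinitrogen from the bicyclic adduct of an azine and an alkyne.

The methyl member and the ethoxy member share one skeleton on the left-hand side: a single bicyclic molecule with bridgehead atoms C2 and C6. Three bridges link these two atoms: one through N4 and N8, one through N9 and N5, and one through two carbons, of which C3 is bonded to C6. C2 carries a methyl group and C6 a hydrogen. The right-hand side of each reaction holds two molecules: dinitrogen, made of N5 and N9, and a six-membered ring of four carbons and the adjacent nitrogens N4 and N8. The bonds C2-N9 and N5-C6 are gone on the right-hand side. N9-N5 rises to a triple bond. C2-N4, C6-N8 and C6-C3 gain double-bond character, and N8-N4, drawn double on the left-hand side, loses double-bond character. The one changed group stands on the other carbon of the carbon bridge, the unlabelled atom double-bonded to C3 and single-bonded to C2: a methyl group in the methyl member, an ethoxy group, attached through its oxygen, in the ethoxy member. On the right-hand side that carbon is the ring atom between C2 and C3. The group thus stands next to C2 and C3, on neither of them.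

A difference of 1.0 kcal/mol or less is too close to call; above that, the lower reaction energy is the more negative or less positive one; both reaction energies are defined alike: the difference between the separate, relaxed molecules of the two sides, with the left-hand side subtracted; the same structures, optimised at B3LYP-D3(BJ)/def2-SVP, are used for both kinds of energy, and the harmonic frequencies come from that level; the reaction energies compared come from the single level B3LYP-D3(BJ)/def2-SVP, for the gas phase; in the free energies the temperature is 298.15 K and each molecule is an ideal gas at 1 atm; two product molecules have more free motion than the one reactant had, and only the free energy counts that gain of entropy. In electronic energy the reaction energy of the methyl member is -59.7 kcal/mol and that of the ethoxy member -62.1 kcal/mol: the ethoxy member is lower in reaction energy by 2.4 kcal/mol. In free energy the methyl member shows a reaction energy of -73.1 kcal/mol, the ethoxy member one of -75.3 kcal/mol; the two differ by 2.2 kcal/mol, with the ethoxy member the lower. The difference, the ethoxy member's reaction energy less the methyl member's, is itself a reaction energy: that of a formal exchange, the ethoxy member's reaction run forwards and the methyl member's run backwards. Between electronic energy and free energy the shifts in reaction energy are -13.4 kcal/mol for the methyl member, -13.2 kcal/mol for the ethoxy member; the difference between the two changes by 0.2 kcal/mol, from -2.4 kcal/mol to -2.2 kcal/mol. In this class, where 48 pairs of 35 reactions are counted, the median shift of a reaction energy is 13.4 kcal/mol in size, the median change of a difference 0.2 kcal/mol; eight in ten differences change by 0.7 kcal/mol or less; ranking is possible in electronic energy for 26 pairs: in free energy the ranking comes out the same in 26, opposite in none, too close to call in none; this pair is part of that count. If a further pair from the class is to be judged, carry the difference in electronic energy over unchanged; eight times out of ten the difference in free energy lies within 0.7 kcal/mol of that; the ranking is kept in 26 of 26 ranked pairs; for a single reaction energy the median shift is 13.4 kcal/mol, two times the difference's 0.2 kcal/mol or more; what is measured is the change of the kind of energy, not the error of the harmonic treatment. Carried over unchanged, this pair's difference would be off by 0.2 kcal/mol, within the 0.7 kcal/mol allowed; the ethoxy member stays the lower member, in electronic energy and in free energy.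

How often such an estimate holds was counted on some computed cases of the class; for further cases it may hold less often.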